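The forecaster could see the structures, the bonds that change, the level and the medium, and it could see no number of the calculation. The reaction as drawn is this: `c12c(cccc2)C(C(=C([C@@H]([N:5](Cc2ccco2)CCC[CH2:9][Br:8])c2ncccc2)C1=O)O)=O>>[N+:5]1([C@@H](c2ncccc2)C2=C(O)C(c3c(C2=O)cccc3)=O)(CCC[CH2:9]1)Cc1ccco1.[Br-:8]`

What happens here is a displacement of bromide by an amine of the same chain, which closes a ring.

Which atoms are involved? N5 carries a chain of four carbons that ends in C9, and C9 bears Br8. N5 also bears a methylene linked to a furan ring, and a carbon that joins a pyridine ring to a fused ring system with two carbonyl groups and a hydroxyl group. N5-C9 forms and C9-Br8 breaks. The product holds a five-membered ring with a positively charged nitrogen, and bromide stands beside it as an anion.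

What can the structures alone say about the barrier? The forecaster reasoned that a neutral molecule giving a separated cation and anion should pay heavily with nothing around to stabilise the charges. The forecaster thought that the short tether should allow a near-linear attack and that bromide should leave readily. It judged that nearby polar groups might offer electrostatic stabilisation. The forecaster argued that the neighbouring electron-withdrawing groups should reduce the nucleophilicity of N5. The forecaster concluded that the barrier should stand below that of a comparable intermolecular case.

What should the two changing bonds look like at the transition state? The forecaster reasoned that separating the charges should stretch C9-Br8 strongly. It argued that the ring constraint should keep N5-C9 clearly longer than a normal ammonium bond.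

The source of coordinates and energies is a neural network potential named OrbMol v2.

Barriers start from the minimum on the reactant side, as gas-phase electronic energy, unless said otherwise.

How high does the barrier lie? The computation gives a 27.4 kcal/mol barrier. The blind guess of 24.0 kcal/mol for the barrier ended up 3.4 kcal/mol too low. The path started from one initial conformer.

What separates the two sides of the step? The minima differ by a reaction energy of 2.5 kcal/mol between the two end minima, where the products lie together as an ion pair.

How far have the two bonds changed at the transition state? Wiberg bond orders are those of GFN2-xTB. The optimised structure shows a bond order of 0.44 for N5-C9 in the transition state and a bond order of 0.40 for C9-Br8.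

How long is C9-Br8? The reactant has C9-Br8 of length 1.96 Å at the reactant end, and the saddle point has C9-Br8 of length 2.56 Å in the transition state. The guess of 2.55 Å for C9-Br8 was 0.01 Å too short.

And N5-C9? The product has N5-C9 of length 1.53 Å at the product end of the path, and the saddle point has N5-C9 at 2.00 Å in the transition state. The guess of 2.05 Å for N5-C9 was 0.05 Å too long. The potential approximates ωB97M-V/def2-TZVPD. The reaction energy is uphill only because nothing solvates the ions in the gas phase: in a polar solvent such a ring closure runs downhill, to the ammonium salt.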